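How high is the barrier for this step? The drawing comes first. `[Pd:1]<-1(<-[CH2:3]=[CH:5]1C#N)(<-[C:6]1N(CCN1c1c(cc(C)cc1C)C)c1c(C)cc(C)cc1C)([Br:4])[c:2]1c(Nc2c(-c3nnc(S)o3)cccc2)c(Cl)c(C)cc1>>[Pd:1]<-1([C@H:5]([CH2:3][c:2]21ccc(C)c(Cl)c2Nc1c(cccc1)-c1nnc(o1)S)C#N)(<-[C:6]1N(CCN1c1c(C)cc(cc1C)C)c1c(C)cc(C)cc1C)[Br:4]`

What happens here is the shift of an aryl carbon from palladium to a bound alkene. At the start Pd1 bears a dimesityl imidazolidinylidene carbene and bromide. The other sites on the metal go to the aryl ring, through C2, and to the alkene C3-C5, which has a cyano group on C5. The aryl ring bears an anilino group, a chloro group and a methyl group, and the ring of the anilino group carries a five-membered oxadiazole with a thiol group on it. As drawn, C2-C3 forms, Pd1-C3 breaks, C3-C5 drops from a double to a single bond, Pd1-C5 becomes a sigma bond and Pd1-C2 loosens. Energies and geometries stem from OrbMol v2, which is a neural network potential. At the end C2 still fills a site on Pd1, and the drawing gives this looser hold as an arrow. At the start C2 stands across Pd1 from Br4, at the end C5 from C6, and no rearranged form was computed. At the start the alkene already lies near the plane of the other ligands, and the cost of turning it from an upright form is not counted.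

The forecaster saw the structures, the type of step, the method and a remark on the start, and no number. The forecaster reasoned that the alkene, already in place beside C2, needed little reorganisation, while the aryl ring had to tilt from its upright rest for its ipso orbital to reach C3. It judged that the anilino and chloro groups made that tilt a little costly and that the mesityl wings added some crowding. The cyano group cut both ways in its view: back-donation held the alkene firmly at the start, which pushed the barrier up a little, yet the same group made C3 electrophilic towards the migrating aryl, which pulled the barrier down. It also reasoned that a neutral bromide complex was less electrophilic than a cationic one and that the strong carbene donor opposite the alkene loosened the alkene's hold, and it took these reasons together as pointing to a moderate barrier. The saddle was pictured as four-centred and early-to-middle, with the ipso carbon still bridging to the metal and Pd1-C2 stretched only modestly. For the end, it weighed a new carbon-carbon sigma bond, a palladium-alkyl bond at C5 stabilised by the cyano group and a weak ipso contact filling the vacant site against the lost aryl bond and some chelate strain, and it settled on a clear but not huge exothermicity.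

Now the calculation, geometry first. C2-C3 moves from 2.74 Å through 1.95 Å at the saddle to 1.52 Å. For C2-C3 in the transition structure the forecast was 2.02 Å, 0.07 Å too long. Pd1-C2 moves from 2.04 Å in the reactant form to 2.16 Å at the transition state. For Pd1-C2 in the transition structure the guess was 2.12 Å, 0.04 Å too short. In the reactant form Pd1-C3 is 2.36 Å, at the saddle point 2.34 Å, in the product form 2.80 Å. C5-C3 goes from 1.35 Å through 1.43 Å in the transition state to 1.52 Å. Pd1-C5 is 2.10 Å at the saddle and 2.06 Å in the product form. The two spectator ligands finish the picture. Pd1-C6 is 2.01 Å in the reactant form, 2.06 Å at the saddle and 2.11 Å in the product form. Pd1-Br4 reads 2.46 Å at the saddle point, against 2.53 Å in the reactant form and 2.42 Å in the product form. OrbMol v2 approximates ωB97M-V/def2-TZVPD, and a small network trained at this level on like steps corrected its electronic energies. On to the energies, the part these notes opened with. The scale is gas-phase electronic energy, from the starting form. The path crosses a saddle point 12.7 kcal/mol above the start. The path was traced from one starting conformer. The guess for the barrier, 16.0 kcal/mol, proved 3.3 kcal/mol too high. The step ends 8.5 kcal/mol below its start. On end minus start the forecaster offered -12.0 kcal/mol, which is 3.5 kcal/mol too low.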